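I have `C=[CH:5][N:4]=[C:7]=N.[OH2:9]>>[H]/N=[C:7](\[NH:4][OH:9])[CH:5]=C` in front of me. I start with the bonds. Three must form: C7-C5, N4-H9 and N4-O9. Two must break: N4-C5 and O9-H9. N4-C7 drops to a single bond.

Now I read the atoms one by one. In the reactant, N4 stands between C5 and C7. In the product, C5 is bonded directly to C7, and N4 is bonded to C7 alone among the carbons. N4 now carries both parts of the water molecule, the former H9 and O9. The terminal nitrogen on C7 keeps its hydrogen and its double bond. C5 keeps its double bond to the methylene end. So the carbon skeleton is rebuilt and the water molecule is split, all in this one step.

The saddle point and the minima on both sides were optimised at B3LYP-D3(BJ)/def2-SVP in gas phase. Every other level here is a single point on those structures. Two things are open. How high is this saddle point above the separated molecules? How far does that number differ from level to level?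

I fix my terms: what follows is electronic energy at B3LYP-D3(BJ)/def2-SVP in the gas phase wherever nothing else is named, with each barrier counted from the separated molecules. I begin with the level of the optimisation. The calculation gives a barrier in electronic energy above the separated molecules at B3LYP-D3(BJ)/def2-SVP in the gas phase that comes to 75.7 kcal/mol.

Next comes a single point on those structures. It yields a barrier in electronic energy above the separated molecules at B3LYP/def2-SVP//B3LYP-D3(BJ)/def2-SVP in the gas phase that comes to 78.6 kcal/mol. I take one last single point. Here I get a barrier in electronic energy above the separated molecules at M06-2X/def2-TZVP//B3LYP-D3(BJ)/def2-SVP in the gas phase that comes to 83.9 kcal/mol.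

Now the shifts, in the same order. I start with the dispersion term. At B3LYP-D3(BJ)/def2-SVP, in electronic energy, the D3(BJ) dispersion term lowers the barrier, counted from the separated molecules, by 2.9 kcal/mol. Then I turn to the remaining single point. In electronic energy in the gas phase, the change from B3LYP-D3(BJ)/def2-SVP to M06-2X/def2-TZVP//B3LYP-D3(BJ)/def2-SVP raises the barrier, counted from the separated molecules, by 8.2 kcal/mol.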